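The step under discussion is `CC[C@H:4]([CH2:2]C1CC1)[O:6][C:3](SC)=[S:8]>>CC/[CH:4]=[CH:2]\C1CC1.CS[C:3](=[O:6])[SH:8]`. In the reactant, C4 carries an ethyl group and the oxygen O6, and O6 is joined to C3, which bears a methylthio group and the doubly bonded sulfur S8. The neighbouring carbon C2 carries the hydrogen H2 and a cyclopropyl ring. The step drawn here, read from left to right, is a Chugaev elimination. As drawn, H2-S8 forms, while H2-C2 and C4-O6 break. C2-C4 rises to a double bond, O6-C3 rises to a double bond, and C3-S8 drops to a single bond. At the transition state the reacting atoms form a ring of six atoms.

The forecaster reasoned that S8 was a soft and long-armed base. It expected the ring to close easily. The barrier should stay beneath that of ordinary ester pyrolysis. Still, the forecaster judged that the step would need considerable heating. It assumed that the secondary carbon C4 could bear a partial positive charge. It expected the cyclopropyl ring to donate a little into the developing double bond. It thought the cis alkene would nudge the barrier up. For the reaction energy, the forecaster reasoned that a strong H2-C2 bond and the C4-O6 single bond would be traded for a pi bond between C2 and C4 and a weak H2-S8 bond. It argued that the weak C3-S8 double bond would give way to a strong double bond between C3 and O6. It concluded that these exchanges would nearly balance and that the products would lie somewhat above the reactant.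

What follows is electronic energy at ωB97M-V/def2-TZVP on geometries from B3LYP-D3(BJ)/def2-SVP in the gas phase, with each barrier counted from the reactant at its lowest located minimum, wherever nothing else is named. For the bare electronic energy, the calculation finds a barrier that comes to 40.3 kcal/mol in electronic energy above the reactant at its lowest located minimum at ωB97M-V/def2-TZVP//B3LYP-D3(BJ)/def2-SVP in the gas phase. On the height of this climb, the blind forecast of 33.0 kcal/mol for the barrier in electronic energy above the reactant at its lowest located minimum at ωB97M-V/def2-TZVP//B3LYP-D3(BJ)/def2-SVP in the gas phase lies 7.3 kcal/mol under the calculated value. Zero-point energy is the vibrational energy that a molecule keeps even in its lowest vibrational level. The next kind of energy brings a barrier that comes to 36.1 kcal/mol in electronic energy with zero-point energy above the reactant at its lowest located minimum at ωB97M-V/def2-TZVP//B3LYP-D3(BJ)/def2-SVP in the gas phase. Enthalpy gives a barrier that comes to 36.1 kcal/mol in enthalpy above the reactant at its lowest located minimum at ωB97M-V/def2-TZVP//B3LYP-D3(BJ)/def2-SVP in the gas phase. Free energy then yields a barrier that comes to 36.6 kcal/mol in free energy (harmonic, 1 atm) above the reactant at its lowest located minimum at ωB97M-V/def2-TZVP//B3LYP-D3(BJ)/def2-SVP in the gas phase. The treatment of low modes brings a barrier that comes to 36.3 kcal/mol in free energy (low modes after Grimme, 1 atm) above the reactant at its lowest located minimum at ωB97M-V/def2-TZVP//B3LYP-D3(BJ)/def2-SVP in the gas phase. At the other standard state stand a barrier that comes to 36.6 kcal/mol in free energy (harmonic, 1 M) above the reactant at its lowest located minimum at ωB97M-V/def2-TZVP//B3LYP-D3(BJ)/def2-SVP in the gas phase and a barrier that comes to 36.3 kcal/mol in free energy (low modes after Grimme, 1 M) above the reactant at its lowest located minimum at ωB97M-V/def2-TZVP//B3LYP-D3(BJ)/def2-SVP in the gas phase.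

The other starting point gives a barrier that comes to 40.3 kcal/mol in electronic energy above the minimum at the reactant end of the path at ωB97M-V/def2-TZVP//B3LYP-D3(BJ)/def2-SVP in the gas phase.

The path ends with a reaction energy of 11.3 kcal/mol in electronic energy between the minima at the two ends of the path at B3LYP-D3(BJ)/def2-SVP in the gas phase. The step reaches a reaction energy of 11.9 kcal/mol in electronic energy between the minima at the two ends of the path at ωB97M-V/def2-TZVP//B3LYP-D3(BJ)/def2-SVP in the gas phase. It closes with a reaction energy of 14.9 kcal/mol in electronic energy between the separate, relaxed molecules of the two sides at ωB97M-V/def2-TZVP//B3LYP-D3(BJ)/def2-SVP in the gas phase. The blind forecast of 4.0 kcal/mol for the reaction energy in electronic energy between the separate, relaxed molecules of the two sides at ωB97M-V/def2-TZVP//B3LYP-D3(BJ)/def2-SVP in the gas phase lies 10.9 kcal/mol under the calculated value.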